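The forecaster had the structures on both sides of the arrow, the changing bonds, the level and the medium, and it had no number of the calculation. Those structures are `Clc1ccccc1[N:8]=[N+:6]=[N-:3].C/[CH:9]=[CH:4]/C=O>>C[C@@H:9]1[N:8](c2ccccc2Cl)[N:6]=[N:3][C@H:4]1C=O`. As drawn, from left to right, this step is a 1,3-dipolar cycloaddition of an azide to an alkene. Partner A is `[N-:3]=[N+:6]=[N:8]c1ccccc1Cl`, which bears N3, N6 and N8, and partner B is `C/[CH:9]=[CH:4]/C=O`, which bears C4 and C9.

A reader of the drawing finds the aryl ring on N8, with the chlorine on the ring carbon next to the one bonded to N8. N6 is the middle nitrogen of the chain and N3 is its terminal atom. On the alkene, C4 bears the formyl group and C9 bears the methyl group. The new bonds are N8-C9 and N3-C4. As drawn, N8-N6 drops to a single bond and C9-C4 drops to a single bond. The product holds a five-membered ring, built from three nitrogens and two carbons.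

From these drawings the forecaster reasoned that the formyl group would lower the frontier orbitals of the alkene. It expected the main interaction to run from the filled orbital of partner A into the empty orbital of partner B. That empty orbital should be largest on C9, and the filled orbital should be largest on N8. The forecaster concluded that N8-C9 would be the shorter forming bond at the transition state, with N3-C4 trailing. The forecaster argued that partner A would have to bend on its way up, and that the chlorine would weakly damp its nucleophilicity. The s-cis arrangement of the carbonyl group should also raise the barrier. The forecaster pictured a central transition state, with both new bonds begun and neither complete.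

Now the calculation. The path runs in one stage, and the saddle point has a single imaginary frequency of 371i cm-1. N8-C9 makes up 47% of the stretching of the two forming bonds in the imaginary mode, and N3-C4 makes up 53% of the stretching of the two forming bonds in the imaginary mode.

At the nitrogen that carries the aryl ring, the optimised structure has an N8-C9 distance of 2.05 Å at the transition state. The forecast of 2.05 Å for N8-C9 turned out exactly right, which counts as a hit. At the terminal nitrogen, the same structure has an N3-C4 distance of 2.21 Å. The forecast of 2.35 Å for N3-C4 turned out 0.14 Å too long, which counts as a hit. N3-C4 at the transition state, 2.21 Å, is longer than N8-C9, 2.05 Å. For comparison, the finished ring has an N8-C9 distance of 1.48 Å at the product end of the path and an N3-C4 distance of 1.49 Å.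

How far have the bonds come at the saddle point? The bond orders are of Wiberg's kind, in the IAO basis, at B3LYP-D3(BJ)/def2-SVP. The two new contacts carry a bond order of 0.37 for N8-C9 at the transition state and a bond order of 0.33 for N3-C4. Inside the partners the calculation has a bond order of 1.36 for N8-N6, a bond order of 2.12 for N3-N6 and a bond order of 1.42 for C9-C4. N8-C9 has made 40% of its change in bond order, and N3-C4 has made 34% of its change in bond order. On average the two forming bonds stand at 37% of their change in bond order. The structure also shows a synchronicity of 0.92 at the transition state. The blind forecast that the transition state would be central does not hold: this is an early transition state.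

What remains is the energy of the step. The setting, unless another is named: electronic energy, ωB97M-V/def2-TZVP//B3LYP-D3(BJ)/def2-SVP, the gas phase, with a barrier measured from the separated molecules. Each partner pays for its new shape: the electronic distortion energy of partner B at B3LYP-D3(BJ)/def2-SVP in the gas phase, 9.1 kcal/mol, is smaller than that of partner A, 20.0 kcal/mol. The 20.0 kcal/mol of electronic energy to distort partner A, the 9.1 kcal/mol of electronic energy to distort partner B and the electronic interaction energy of -18.8 kcal/mol between them add up to the barrier of 10.3 kcal/mol in electronic energy above the separated molecules at B3LYP-D3(BJ)/def2-SVP in the gas phase. Over the whole step the calculation arrives at a -28.3 kcal/mol reaction energy in electronic energy between the separate, relaxed molecules of the two sides at ωB97M-V/def2-TZVP//B3LYP-D3(BJ)/def2-SVP in the gas phase. The height of the barrier comes last. The barrier in electronic energy above the separated molecules in the gas phase, always with the saddle point and the minima on both sides as optimised at B3LYP-D3(BJ)/def2-SVP, comes to 10.3 kcal/mol at B3LYP-D3(BJ)/def2-SVP, 14.7 kcal/mol at B3LYP-D3(BJ)/def2-TZVP, 14.8 kcal/mol at M06-2X/6-311+G(d,p), 18.3 kcal/mol at ωB97X-D/def2-TZVP and 15.6 kcal/mol at ωB97M-V/def2-TZVP. The blind forecast of 17.0 kcal/mol for the barrier in electronic energy above the separated molecules at ωB97M-V/def2-TZVP//B3LYP-D3(BJ)/def2-SVP in the gas phase turned out 1.4 kcal/mol too high, which counts as a hit.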